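Start with the step as drawn: `C/[CH:9]=[CH:8]/[CH2:5][O:3]/[CH:7]=[CH:1]/c1ccc(F)cc1>>C[C@@H:9]([CH:8]=[CH2:5])[C@H:1](c1ccc(F)cc1)[CH:7]=[O:3]`. On the left, C1 carries the fluorophenyl ring and is double-bonded to C7, and C7 is joined to O3. O3 is tied through the methylene carbon C5 to C8, and C8 is double-bonded to C9, which carries a methyl group. As drawn, from left to right, this step is a Claisen-type [3,3]-sigmatropic rearrangement of an allyl vinyl or allyl aryl ether, sulfide or amine.

The new bond C1-C9 forms and O3-C5 breaks. C7-O3 rises to a double bond, and so does C5-C8, while C1-C7 and C8-C9 each drop to a single bond. On the right stand an aldehyde at C7 and a terminal alkene at C5 and C8. At the transition state the reacting atoms form a ring of six atoms, in the shape of a boat.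

The forecaster reasoned that the conjugated, extended reactant would spend energy on bringing its chain into a compact ring. It expected the aryl group on C1 and the methyl group on C9 to add a cost in the eclipsed-like geometry of the boat. It reasoned that the aryl group would help a little as the bond between C1 and C7 loosened and that the oxygen would lower the cost of breaking O3-C5. The forecaster concluded that the boat would still pay a penalty against a chair.

The forecaster expected the change from an enol ether to a carbonyl pi bond to be strongly favorable. Against that, it expected the product to lose the conjugation of the alkene with the aryl ring and with oxygen. It also expected the step to trade an internal alkene for a terminal one. The forecaster concluded that the step should run clearly downhill and that the drop should be smaller than with no substituents.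

Unless something else is named, an energy here is an electronic energy at ωB97M-V/def2-TZVP on geometries from B3LYP-D3(BJ)/def2-SVP in the gas phase and a barrier is counted from the reactant at its lowest located minimum. The calculation finds a 33.9 kcal/mol barrier at ωB97M-V/def2-TZVP//B3LYP-D3(BJ)/def2-SVP in the gas phase, in electronic energy, above the reactant at its lowest located minimum for this step. The blind forecast of 32.0 kcal/mol for the barrier in electronic energy above the reactant at its lowest located minimum at ωB97M-V/def2-TZVP//B3LYP-D3(BJ)/def2-SVP in the gas phase was 1.9 kcal/mol too low, which counts as a hit.

Now the other levels. Level after level on the same structures (the saddle point and the minima on both sides, from B3LYP-D3(BJ)/def2-SVP), the barrier in electronic energy above the reactant at its lowest located minimum in the gas phase reads 26.7 kcal/mol at B3LYP-D3(BJ)/def2-SVP, 30.4 kcal/mol at B3LYP/6-31G(d), 35.6 kcal/mol at M06-2X/def2-TZVP, 33.4 kcal/mol at ωB97X-D/def2-TZVP and 33.9 kcal/mol at ωB97M-V/def2-TZVP. Each can be set against the level that made the geometries. In electronic energy in the gas phase, the change from B3LYP-D3(BJ)/def2-SVP to B3LYP/6-31G(d)//B3LYP-D3(BJ)/def2-SVP raises the barrier, counted from the reactant at its lowest located minimum, by 3.7 kcal/mol. Next, in electronic energy in the gas phase, the change from B3LYP-D3(BJ)/def2-SVP to M06-2X/def2-TZVP//B3LYP-D3(BJ)/def2-SVP raises the barrier, counted from the reactant at its lowest located minimum, by 8.9 kcal/mol. Then, in electronic energy in the gas phase, the change from B3LYP-D3(BJ)/def2-SVP to ωB97X-D/def2-TZVP//B3LYP-D3(BJ)/def2-SVP raises the barrier, counted from the reactant at its lowest located minimum, by 6.7 kcal/mol.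

Solvent comes last. Acetonitrile goes in here: the barrier, counted from the reactant at its lowest located minimum, falls by 1.4 kcal/mol on the way from the gas phase into a conductor-like polarizable continuum model of acetonitrile, at B3LYP-D3(BJ)/def2-SVP, in electronic energy. With the second treatment of acetonitrile, the barrier, counted from the reactant at its lowest located minimum, moves by 0.5 kcal/mol on the way from the gas phase into the SMD (solvation model based on density) continuum model of acetonitrile, at B3LYP-D3(BJ)/def2-SVP, in electronic energy: the two values count as about the same. For toluene, the barrier, counted from the reactant at its lowest located minimum, moves by 0.7 kcal/mol on the way from the gas phase into a conductor-like polarizable continuum model of toluene, at B3LYP-D3(BJ)/def2-SVP, in electronic energy: the two values count as about the same. With its second treatment, the barrier, counted from the reactant at its lowest located minimum, moves by 0.0 kcal/mol on the way from the gas phase into the SMD (solvation model based on density) continuum model of toluene, at B3LYP-D3(BJ)/def2-SVP, in electronic energy: the two values count as about the same.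

Where does the step lead? The path ends with a reaction energy of -13.2 kcal/mol at ωB97M-V/def2-TZVP//B3LYP-D3(BJ)/def2-SVP in the gas phase, in electronic energy, between the minima at the two ends of the path. The step has a reaction energy of -10.2 kcal/mol at B3LYP-D3(BJ)/def2-SVP in the gas phase, in electronic energy, between the minima at the two ends of the path. The calculation also reports a reaction energy of -14.4 kcal/mol at ωB97M-V/def2-TZVP//B3LYP-D3(BJ)/def2-SVP in the gas phase, in electronic energy, between the reactant and the product, each at its lowest located minimum. The blind forecast of -15.0 kcal/mol for the reaction energy in electronic energy between the reactant and the product, each at its lowest located minimum at ωB97M-V/def2-TZVP//B3LYP-D3(BJ)/def2-SVP in the gas phase was 0.6 kcal/mol too low, which counts as a hit.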